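`CC(C)C/[N:6]=[C:2](\C)[O:1][C:9](C)=O`

N6-C9 and O1-C9 are the two bonds to be made and broken in `CC(C)C/[N:6]=[C:2](\C)[O:1][C:9](C)=O>>CC(C)C[N:6]([C:9](C)=O)[C:2](C)=[O:1]`.

The step drawn here, read from left to right, is a Mumm rearrangement.

What is the molecule on the left? `C[C:9](=O)[O:1]/[C:2](C)=[N:6]/CC(C)C` is a single open-chain molecule with an acetyl group on O1. O1 joins the carbonyl carbon of that group, C9, to C2. N6 is an imine nitrogen.

What stands on the right? `C[C:9](=O)[N:6](CC(C)C)[C:2](C)=[O:1]` is again a single molecule, an imide, in which N6 carries two acetyl groups: the carbonyl carbon of one is C2, that of the other is C9.

Which bond is new and which is gone? N6-C9 forms, and it is the one new bond between heavy atoms on the product side. O1-C9 breaks, and O1 parts from the acetyl group it carried on the left.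

What happens between C2 and its two neighbours in the reacting chain? C2-O1 rises to a double bond, and O1 is a carbonyl oxygen on the product side. C2-N6 drops to a single bond.

What sits at the reacting atoms? C2 and C9 each bear a methyl group, and N6 is bonded to the methylene end of an isobutyl group.

Both reaction energies are taken between the reactant and the product, each at its lowest located minimum, the reactant side's energy being taken off the product side's; the class is one in which one molecule becomes another; a single level serves throughout, B3LYP-D3(BJ)/def2-SVP in the gas phase, for geometries and harmonic frequencies too. For this step the calculation gives a reaction energy of -17.6 kcal/mol in electronic energy and of -16.5 kcal/mol with zero-point energy: its correction is +1.1 kcal/mol. The correction is a change in zero-point energy, the energy that every vibration keeps even at absolute zero: as many molecules leave as entered, and what changes is how stiff the vibrations are. Leaving the class aside and counting all 14,077 computed steps in which one molecule becomes another, none larger than 26 non-hydrogen atoms, the correction has a median of 0.0 kcal/mol, and four in five lie between -0.9 kcal/mol and +1.8 kcal/mol; without a class to go by, the estimate is the electronic reaction energy itself, give or take 1.8 kcal/mol. Within the class, over 147 counted steps, the correction has its median at +0.9 kcal/mol; +0.4 kcal/mol to +1.1 kcal/mol holds four of five; the step told here stands at the upper end of that range. Knowing the class sharpens the estimate: add 0.9 kcal/mol to the electronic reaction energy of a further step to reach the one with zero-point energy, margin 0.5 kcal/mol (how far that range reaches from its median); the two margins come from how far the corrections scatter; the error of the level itself is in neither. Here the rule by the count of molecules leaves -17.6 kcal/mol as it stands, and the calculation gives -16.5 kcal/mol: a gap of 1.1 kcal/mol, inside that rule's margin of 1.8 kcal/mol. The class's rule on this step: -17.6 kcal/mol plus 0.9 kcal/mol gives -16.7 kcal/mol, 0.2 kcal/mol from the computed -16.5 kcal/mol, inside the class's margin of 0.5 kcal/mol; the nearer estimate is the class's.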